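In `CC(C)(Br)[C:5]#[CH:4].C[BH:8]C>>CC(C)(Br)/[CH:5]=[CH:4]/[B:8](C)C`, which bonds have to be made and broken, and what stands at the reacting atoms on each side?

The step drawn here, read from left to right, is a hydroboration of an alkyne by a free monomeric borane, boron and hydrogen adding to one side over four centres.

C4-B8 and C5-H8 have to be made, and B8-H8 has to be broken. On the left stand two molecules. One is a terminal alkyne: C4 carries one hydrogen and the triple bond to C5, and C5 carries a carbon that bears a bromine atom and two methyl groups. The other is dimethylborane, whose B8 carries two methyl groups and H8. On the right stands one molecule, an alkenylborane. H8 passes from B8 to C5, and the triple bond C4-C5 of the alkyne stands there as a double bond. C4 now bears B8 and its own hydrogen; C5 bears the former H8 and the bromine-bearing carbon. As drawn, B8 and the bromine-bearing carbon lie trans across C4-C5.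

The two levels differ in how the energy is computed, not in the structures: the geometries are those of B3LYP-D3(BJ)/def2-SVP; the comparison is of electronic energies in the gas phase; by reaction energy is meant the difference between the separate, relaxed molecules of the two sides. At B3LYP/def2-SVP this step's reaction energy is -51.4 kcal/mol; at B3LYP-D3(BJ)/def2-SVP it is -56.8 kcal/mol; that is a shift of -5.4 kcal/mol. Within the class, over 104 counted steps, the median shift is -5.3 kcal/mol, with eight of ten between -8.0 kcal/mol and -4.2 kcal/mol; this step is among those counted and lies inside that span. Given a further step of the class, its reaction energy at B3LYP/def2-SVP less 5.3 kcal/mol stands for the one at B3LYP-D3(BJ)/def2-SVP, give or take 2.7 kcal/mol, that span's farthest reach from its median; it is the shift's spread that the margin measures: how near either level comes to the true value is another matter. Applied to this step, the rule turns -51.4 kcal/mol into -56.7 kcal/mol (less 5.3 kcal/mol), where B3LYP-D3(BJ)/def2-SVP gives -56.8 kcal/mol, 0.1 kcal/mol away, inside the margin.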